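`C/[CH:9]=[CH:3]/[CH:7]=[CH2:4].N#C/[CH:6]=[CH:8]\C#N`

What happens to the barrier when the methyl group on my diene is swapped for a methoxymethyl group?

The single change is the group on C9. The methyl member starts from the diene `[CH2:4]=[CH:7]/[CH:3]=[CH:9]/C`, the methoxymethyl member from the diene `C=C/C=C/COC`, and both meet the same partner, `N#C/[CH:6]=[CH:8]\C#N`, which carries a cyano group on each of its alkene carbons.

Let us walk through what the two reactions have in common. The chain of the diene runs C9, C3, C7, C4. Two new bonds form, C4-C6 and C9-C8, and a ring of six atoms closes. C7-C3 rises to a double bond. C4-C7 drops to a single bond, C3-C9 drops to a single bond, and C6-C8 drops to a single bond.

Now look at where the group sits. It stands directly on C9, an atom that gains a bond in this step. That leaves three questions. How high is the barrier in each member? What happens at C9-C8, beside the group, and what at C4-C6, at the other end of the diene? And where does each reaction end?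

Take the barrier to begin with. Throughout this answer, energies are given in electronic energy at ωB97M-V/def2-TZVP//B3LYP-D3(BJ)/def2-SVP in the gas phase, unless something else is named, and a barrier is counted from the separated molecules. Going from the methyl member to the methoxymethyl member lowers the barrier in electronic energy above the separated molecules at ωB97M-V/def2-TZVP//B3LYP-D3(BJ)/def2-SVP in the gas phase by 1.8 kcal/mol, from 16.0 kcal/mol to 14.2 kcal/mol.

Next, the transition states. In each member the reacting atoms form a ring of six atoms, and the shape is exo. Begin at C9, the carbon that carries the group, and ask how long its new bond is. The calculation has C9-C8 at 2.34 Å at the transition state of the methyl member and C9-C8 at 2.31 Å at the transition state of the methoxymethyl member. Then move to the other end of the diene, where C4-C6 at the transition state of the methoxymethyl member, 2.22 Å, is longer than that bond at the transition state of the methyl member, 2.17 Å.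

Inside each transition state, the two new bonds can also be set against each other. C4-C6 at the transition state of the methyl member, 2.17 Å, is shorter than C9-C8, 2.34 Å. C4-C6 at the transition state of the methoxymethyl member, 2.22 Å, is shorter than C9-C8, 2.31 Å.

Lengths are one measure, and bond orders give another. The bond orders are of Wiberg's kind, in the IAO basis, at B3LYP-D3(BJ)/def2-SVP. How far has each new bond come, then? The two members are about the same in the share of its change in bond order that C4-C6 has made and the share of its change in bond order that C9-C8 has made, all at the transition state. Taking one member by itself, at the transition state of the methoxymethyl member, C4-C6 and C9-C8 are about equally far along. And where on the path does the saddle point stand? The transition state is early in both members.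

Now the end of the step, the finished ring on each side. The reaction energy in electronic energy between the separate, relaxed molecules of the two sides at ωB97M-V/def2-TZVP//B3LYP-D3(BJ)/def2-SVP in the gas phase for the methyl member, -48.5 kcal/mol, is higher than that for the methoxymethyl member, -50.8 kcal/mol.

The barrier also has a second reading, for you to set beside the one we began with. The barrier in electronic energy above the separated molecules at B3LYP-D3(BJ)/def2-SVP in the gas phase for the methyl member, 10.1 kcal/mol, is higher than that for the methoxymethyl member, 7.9 kcal/mol.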